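`[CH3:6][OH:8].C[C:1](CCC#N)=[O:5]`

Notes to self, reading the reacting atoms as drawn. The carbonyl carbon C1 carries a methyl group and a chain of two methylene units ending in a cyano group; O5 is its doubly bonded oxygen and bears no hydrogen. That molecule, `CC(=O)CCC#N`, is a ketone and a nitrile in one. The other molecule is methanol, `[CH3:6][OH:8]`: its carbon C6 carries three hydrogens, H6 among them, plus the hydroxyl oxygen O8, which carries H8. C6 bears no carbon group at all.

The step as drawn: `[CH3:6][OH:8].C[C:1](CCC#N)=[O:5]>>[CH2:6]=[O:8].C[C@H:1](CCC#N)[OH:5]`.

As drawn, from left to right, this step is an uncatalysed transfer of two hydrogens from an alcohol to a carbonyl group.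

Start on the methanol side, where both named hydrogens sit. The H6-C6 bond breaks and the H6-C1 bond forms, which puts H6 on the carbonyl carbon. The O8-H8 bond breaks and the H8-O5 bond forms, which puts H8 on the carbonyl oxygen. C6-O8 rises to a double bond, and C1-O5 drops to a single bond. Counting bonded neighbours, C1 has three on the left and four on the right, while C6 has four on the left and three on the right. The methyl group, the two methylene units and the cyano group appear unchanged on both sides.

New on the right are formaldehyde, `[CH2:6]=[O:8]`, where C6 bears two hydrogens and a double bond to O8, and the secondary alcohol `C[C@@H:1]([OH:5])CCC#N`, where C1 bears the former H6 and a hydroxyl group. C1 is a stereocentre there, with four different groups, and it is drawn as one enantiomer.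

Geometries from B3LYP-D3(BJ)/def2-SVP; on them electronic energies in the gas phase, barriers from the separated molecules.

From B3LYP-D3(BJ)/def2-SVP to ωB97M-V/def2-TZVP this step's barrier goes from 23.3 kcal/mol to 32.6 kcal/mol: by +9.3 kcal/mol.

The class's own record, 92 steps computed alike: a median move of +9.1 kcal/mol, eight of ten from +8.6 kcal/mol to +9.9 kcal/mol: this step lies inside that span.

The barrier at B3LYP-D3(BJ)/def2-SVP with the class's median added came within 0.8 kcal/mol of the barrier at ωB97M-V/def2-TZVP in eight of ten or more of these steps: allow for as much on a next step of the class.

For this step too the sum came within the allowance: 32.4 kcal/mol, 0.2 kcal/mol from its barrier at ωB97M-V/def2-TZVP; without the median added the miss is 9.3 kcal/mol; this step is one of the 92 steps counted.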